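Take the reaction as drawn, `CC(C)O[CH2:9][CH2:1][Se@:2](C)=[O:3]>>CC(C)O[CH:9]=[CH2:1].C[Se:2][OH:3]`, and look at which groups sit on the reacting atoms. As drawn, from left to right, this step is a selenoxide syn elimination.

You start from one molecule, `CC(C)O[CH2:9][CH2:1][Se@:2](C)=[O:3]`, a two-carbon chain with a heteroatom at each end. What sits on C9? An isopropoxy group, bound through its oxygen, then two hydrogens, of which H9 is the one that moves, and the chain carbon C1. What sits on C1? Two hydrogens, C9 and the selenium Se2. And on Se2? A methyl group, C1 and the oxygen O3, drawn with a double bond to selenium; the selenium is drawn as a stereocentre. O3 carries nothing else. You will find no acid, no base and no second molecule on the left of the arrow: one molecule goes in, and two come out.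

Which bonds have to change? H9 starts on C9 and ends on O3, so H9-C9 breaks and H9-O3 forms. C1-Se2 breaks as well. The departing atoms, H9 and Se2, stand on neighbouring carbons. C9-C1 rises to a double bond.

What do you have on the right? One product is `[CH2:1]=[CH:9]OC(C)C`, an enol ether, with the isopropoxy oxygen and one hydrogen on C9 and two hydrogens on C1. The other is `C[Se:2][OH:3]`, where Se2 bears the methyl group and a single bond to O3, and O3 now bears the former H9.

Counted from the reactant at its lowest located minimum: electronic energies, gas phase, geometries from B3LYP-D3(BJ)/def2-SVP throughout. The barrier of this step: 23.4 kcal/mol at B3LYP/def2-SVP; 22.9 kcal/mol at B3LYP-D3(BJ)/def2-SVP; the move, -0.5 kcal/mol. Among the 35 steps of its class computed alike the median move is +0.6 kcal/mol; between -0.1 kcal/mol and +0.9 kcal/mol lie eight of ten: this step lies under the lower end of that span. The barrier at B3LYP/def2-SVP with the class's median added came within 0.7 kcal/mol of the barrier at B3LYP-D3(BJ)/def2-SVP in eight of ten or more of these steps: allow for as much on a next step of the class. For this step the sum is 24.0 kcal/mol and the barrier at B3LYP-D3(BJ)/def2-SVP 22.9 kcal/mol: 1.1 kcal/mol apart, outside the allowance; taken as it is, the barrier at B3LYP/def2-SVP misses that at B3LYP-D3(BJ)/def2-SVP by 0.5 kcal/mol; this step is one of the 35 steps counted. B3LYP-D3(BJ)/def2-SVP puts this step's barrier too low: on the same geometries ωB97M-V/def2-TZVP gives 32.1 kcal/mol.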